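`CN1[CH2:4][C:3](C(C)(C)C)=[C:6](C)[CH2:7]1>>Cn1[cH:4][c:3](C(C)(C)C)[c:6](C)[cH:7]1.[H][H]`

`CC(C)[C:3]1=[C:6](C)[CH2:7]N(C)[CH2:4]1>>CC(C)[c:3]1[c:6](C)[cH:7]n(C)[cH:4]1.[H][H]`

The two reactions drawn here belong to one class: read from left to right, each is a loss of dihydrogen from a five-membered ring (a 1,4-elimination across the ring).

The single change between the two structures is the group on C3: tert-butyl in the tert-butyl member, isopropyl in the isopropyl member. Everything else in the two drawings is identical. Each reactant is a five-membered ring of one nitrogen and four carbons, with a methyl group on the nitrogen. That nitrogen is bonded to two methylene carbons, C4 and C7. Between those two stand C3 and C6, joined by the ring's one double bond, and C6 carries a methyl group. For both members, H4-C4 breaks, C7-H7 breaks, and H4-H7 forms. Inside the ring, C4-C3 rises to a double bond, C6-C7 rises to a double bond, and C3-C6 drops to a single bond. The varied group sits on C3, which has no bond to a reacting hydrogen. C3 is directly bonded to C4, one of the two carbons that give up a hydrogen, and it is an end of two ring bonds whose order changes. C7 is two ring bonds away from C3. The products are dihydrogen and a pyrrole with methyl groups on the nitrogen and on C6, and the varied group on C3.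

For either member a barrier is the height above the reactant at its lowest located minimum; a gap is called only where it is larger than 1.0 kcal/mol; the numbers compared are electronic energies at B3LYP-D3(BJ)/def2-SVP; the energies in both media rest on the geometries optimised in the gas phase.

The tert-butyl member's barrier stands at 44.9 kcal/mol and the isopropyl member's at 46.3 kcal/mol in the gas phase, a gap of 1.4 kcal/mol with the tert-butyl member as the lower.

The tert-butyl member comes to a barrier of 43.7 kcal/mol in a conductor-like polarizable continuum model of acetonitrile, the isopropyl member to one of 45.1 kcal/mol: the tert-butyl member has the lower one, by 1.4 kcal/mol.

The barriers move by -1.2 kcal/mol for the tert-butyl member and by -1.2 kcal/mol for the isopropyl member between the gas phase and the conductor-like model of acetonitrile; the gap, the isopropyl member's barrier less the tert-butyl member's, stays at +1.4 kcal/mol: no move, to the tenth.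

Across 213 counted pairs of 178 reactions in this class, the same change of medium moves a barrier by 0.6 kcal/mol in the median and a pair's gap by 0.1 kcal/mol, sizes without sign; eight of ten gaps move by 0.2 kcal/mol or less; counted over the 60 pairs whose gap is called in the gas phase: the same order in the conductor-like model of acetonitrile in 53, the other order in none, too close to call in 7; this pair is among those counted.

When a further pair of the class is taken up, carry the gap over from the gas phase to the conductor-like model of acetonitrile unchanged and allow 0.2 kcal/mol, which covers eight cases of ten; against a gap's 0.1 kcal/mol, a barrier's own median move is 0.6 kcal/mol: twice as much or more; the 0.2 kcal/mol comes from the spread of the gaps' moves and holds nothing of the error of the continuum model.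

Here the gap moves by 0.0 kcal/mol and so lies within the 0.2 kcal/mol that eight of ten keep; the pair's order holds: the tert-butyl member has the lower barrier in the gas phase and in the conductor-like model of acetonitrile.

How often such an estimate holds was counted on some computed cases of the class; for further cases it may hold less often.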